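Which of two ways of joining `O=[C:2]=[C:1](Cl)Cl` and `CC(C)[C:7]#[C:8]C(F)(F)F` has the lower barrier, and in what do the two transition states differ?

Both paths begin from these same two molecules and both end in a ring of four carbon atoms; what differs is which carbon pairs with which. In the chlorinated molecule, C1 carries the two chlorine atoms and C2 is the carbonyl carbon, bonded to oxygen and doubly bonded to C1. In the alkyne, C7 carries the isopropyl group, C8 carries the trifluoromethyl group, and a triple bond links them. The paths take their names from these groups: the heavier-group carbon is C8 and the lighter-group carbon is C7.

The heavier-group carbon to carbonyl carbon path is drawn `O=[C:2]=[C:1](Cl)Cl.CC(C)[C:7]#[C:8]C(F)(F)F>>CC(C)[C:7]1=[C:8](C(F)(F)F)[C:2](=O)[C:1]1(Cl)Cl`. Here C2-C8 forms and C1-C7 forms, and the carbonyl carbon ends up bonded to the carbon with the trifluoromethyl group. The lighter-group carbon to carbonyl carbon path is drawn `O=[C:2]=[C:1](Cl)Cl.CC(C)[C:7]#[C:8]C(F)(F)F>>CC(C)[C:7]1=[C:8](C(F)(F)F)[C:1](Cl)(Cl)[C:2]1=O`. Here C2-C7 forms and C1-C8 forms, and the carbonyl carbon ends up bonded to the carbon with the isopropyl group. On both paths C1-C2 drops to a single bond, and the triple bond of the alkyne is left as the double bond in the ring. The two products, `CC(C)C1=C(C(F)(F)F)C(=O)C1(Cl)Cl` and `CC(C)C1=C(C(F)(F)F)C(Cl)(Cl)C1=O`, are isomers, with the same atoms in a different order around that ring.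

Several things are open. How far has each new bond come at each transition state? How high is each barrier? What else separates the two saddle points?

Bond progress needs a scale. The bond orders are of Wiberg's kind, in the IAO basis, at B3LYP-D3(BJ)/def2-SVP. Start with the path that joins C2 to C8. In the calculation, C2-C8 has made 41% of its change in bond order at the transition state of the heavier-group carbon to carbonyl carbon path, and C1-C7 has made 8% of its change in bond order. Now follow the path that joins C2 to C7. Here C2-C7 has made 53% of its change in bond order at the transition state of the lighter-group carbon to carbonyl carbon path, and C1-C8 has made 13% of its change in bond order.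

With both saddle points described, the energies come next. Unless the sentence names something else, read every energy as electronic energy at ωB97M-V/def2-TZVP on geometries from B3LYP-D3(BJ)/def2-SVP in the gas phase and every barrier as measured from the separated molecules. Set side by side, going from the heavier-group carbon to carbonyl carbon path to the lighter-group carbon to carbonyl carbon path raises the barrier in electronic energy above the separated molecules at ωB97M-V/def2-TZVP//B3LYP-D3(BJ)/def2-SVP in the gas phase by 5.8 kcal/mol, from 15.8 kcal/mol to 21.6 kcal/mol. Between the two, the heavier-group carbon to carbonyl carbon path is favoured over the lighter-group carbon to carbonyl carbon path, of the paths computed.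

What sets the two transition states apart can now be taken one question at a time. How far have the forming bonds come overall? The mean share of their change in bond order that the two forming bonds have made at the transition state of the lighter-group carbon to carbonyl carbon path, 33%, is larger than that at the transition state of the heavier-group carbon to carbonyl carbon path, 25%. How evenly does each pair of bonds move? The synchronicity at the transition state of the heavier-group carbon to carbonyl carbon path, 0.34, is smaller than that at the transition state of the lighter-group carbon to carbonyl carbon path, 0.40. Which bond has come further at each saddle point? At the transition state of the heavier-group carbon to carbonyl carbon path, C2-C8 is further along than C1-C7, and at the transition state of the lighter-group carbon to carbonyl carbon path, C1-C8 is less advanced than C2-C7. Where on the path do the saddle points stand? The transition state is early in both paths.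

What of the two products at the far end of each path? The reaction energy in electronic energy between the separate, relaxed molecules of the two sides at ωB97M-V/def2-TZVP//B3LYP-D3(BJ)/def2-SVP in the gas phase on the heavier-group carbon to carbonyl carbon path, -57.4 kcal/mol, is lower than that on the lighter-group carbon to carbonyl carbon path, -56.2 kcal/mol. A last pair of barriers comes from the level of the geometries: the barrier in electronic energy above the separated molecules at B3LYP-D3(BJ)/def2-SVP in the gas phase on the heavier-group carbon to carbonyl carbon path, 9.7 kcal/mol, is lower than that on the lighter-group carbon to carbonyl carbon path, 13.8 kcal/mol.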